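Look at the board, where we have drawn the step: `c1cc(N(n2cccc2)C[C:2]#[CH:4])ccn1.[N+:9](=[N:5]Cc1ccc(cc1)F)=[N-:3]>>c1cc(N(n2cccc2)C[c:2]2[cH:4][n:5](Cc3ccc(cc3)F)[n:9][n:3]2)ccn1`. On the left, the substrate carries a terminal alkyne, with C4 bearing its hydrogen and C2 bonded to a methylene. That methylene sits on a nitrogen that also bears a pyridine ring and a pyrrole ring. The fluorobenzyl azide offers us a chain of three nitrogens: N5 on the benzylic carbon, N9 in the centre and N3 at the terminus. On the right stands a five-membered triazole ring. Two new bonds appear on that side of the board, C4-N5 and C2-N3. As drawn, the step is a cycloaddition of an azide to a terminal alkyne that gives the 1,4-triazole.

Let us hear the forecast before we look at any number. The forecaster was given the drawings, the changing bonds, the method and what was asked, but no number. The forecaster reasoned that neither partner would be strongly activated. It thought that the methylene on the alkyne would offer only a mild inductive pull. It judged that the benzylic methylene would insulate the azide from the fluorine. The barrier should then be close to that of a simple alkyl azide with a simple propargyl compound. The forecaster argued that much of the cost would go into bending the azide and the alkyne out of linearity. The forecaster assumed that the rings would lie in contact in the reference arrangement of the partners, and that part of this gain would be lost at the saddle point. The forecaster expected N5 to carry the larger share of the azide's reactive density. It expected N5 to meet the terminal carbon C4, and C4-N5 to be the shorter forming bond. The forecaster expected C2-N3 to be the longer one because C2 carries the methylene and its amino group.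

Now we turn to the calculation. The source of energies and geometries is OrbMol v2, a neural network potential. The potential aims to copy ωB97M-V with def2-TZVPD. Geometries and energies both include a correction from a small network trained on like steps at the potential's target DFT level. The scale is gas-phase electronic energy, from the partners' complex.

How high is the step? The calculation returns a 24.1 kcal/mol barrier; the blind forecast of 22.0 kcal/mol for the barrier turned out 2.1 kcal/mol too low. The step as a whole carries a -67.8 kcal/mol reaction energy between the path's two minima. The barrier is counted from one conformer and arrangement of the partners, and a lower one may exist.

Next we ask about the bonds. GFN2-xTB yielded the Wiberg bond orders and the charges. The two new contacts show a bond order of 0.26 for C4-N5 at the saddle and a bond order of 0.26 for C2-N3. Inside the partners we see a bond order of 2.59 for C4-C2 and a bond order of 2.11 for N9-N3.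

On the right of the board, the two new bonds measure C4-N5 at 1.35 Å at the path's end and C2-N3 at 1.36 Å at the product end of the path.

What remains on our list is the distance across each forming bond. One of them shows a C4-N5 separation of 2.13 Å in the transition structure; the guess of 2.07 Å for C4-N5 ended up 0.06 Å too short. For the other pair of atoms we have C2-N3 of length 2.17 Å in the transition structure, and the forecast of 2.25 Å for C2-N3 turned out 0.08 Å too long.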